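Both reactions move a trifluorosilyl group from the methylene end of an allyl unit to the opposite end of that unit, and the three fluorines stay on silicon throughout. The step as drawn for the first member is `F[Si:4](F)(F)[CH2:5]/[CH:1]=[CH:3]/c1cccnc1>>F[Si:4](F)(F)[C@@H:3](c1cccnc1)[CH:1]=[CH2:5]`. Si4 starts out bonded to C5, C5 is singly bonded to C1, and C1 is double-bonded to C3. In the product Si4 sits on C3, and the double bond lies between C1 and C5. Si4-C3 forms and Si4-C5 breaks in the same step, while C1-C3 drops to a single bond and C5-C1 rises to a double bond.

The one change lies on C3. In `F[Si:4](F)(F)[CH2:5]/[CH:1]=[CH:3]/c1cccnc1` that atom carries a 3-pyridyl group, and in `F[Si:4](F)(F)[CH2:5]/[CH:1]=[CH:3]/C1CCC1` it carries a cyclobutyl group. C3 is an atom that gains a bond, so the varied group stands directly on a reacting atom, whereas C5, the atom that loses silicon, stands at the other end of the allyl unit. Does swapping the group alter the barrier, and in which direction? Does the swap touch the bond being made at C3, or does it show up at the opposite end, in the bond being broken at C5? And where does the step end for each member?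

Energies come first. The level here is ωB97M-V/def2-TZVP//B3LYP-D3(BJ)/def2-SVP in the gas phase and the kind of energy electronic energy, save where another is named; a barrier is measured from the reactant at its lowest located minimum. In the calculation, going from the 3-pyridyl member to the cyclobutyl member lowers the barrier in electronic energy above the reactant at its lowest located minimum at ωB97M-V/def2-TZVP//B3LYP-D3(BJ)/def2-SVP in the gas phase by 1.4 kcal/mol, from 48.0 kcal/mol to 46.6 kcal/mol.

Now to the transition state of each member. By bond order is meant the Wiberg bond order in the IAO basis, by charge the IAO charge, at B3LYP-D3(BJ)/def2-SVP. The transition state is central in both members. The group sits on C3, and the bond to ask about next is Si4-C3. For this bond and the atoms at its ends, the two members are about the same in the share of its change in bond order that Si4-C3 has made, the charge on Si4 and the charge on C3, all at the transition state.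

Then comes the bond at the opposite end of the allyl unit, Si4-C5. How far has it come in each member? The share of its change in bond order that Si4-C5 has made at the transition state of the 3-pyridyl member, 66%, is larger than that at the transition state of the cyclobutyl member, 59%. Within the pyridine-bearing reaction, the two silicon-carbon bonds can be set against each other: at the transition state of the 3-pyridyl member, Si4-C5 is further along than Si4-C3.

Where does each step end? The calculation has it that the reaction energy in electronic energy between the reactant and the product, each at its lowest located minimum at ωB97M-V/def2-TZVP//B3LYP-D3(BJ)/def2-SVP in the gas phase for the cyclobutyl member, 2.8 kcal/mol, is lower than that for the 3-pyridyl member, 5.5 kcal/mol. For the barriers once more, the barrier in electronic energy above the reactant at its lowest located minimum at B3LYP-D3(BJ)/def2-SVP in the gas phase for the 3-pyridyl member, 47.6 kcal/mol, is higher than that for the cyclobutyl member, 45.9 kcal/mol.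

One atom remains: C5, the carbon that hands over silicon. What charge does it carry in each member? The charge on C5 at the transition state of the 3-pyridyl member, -0.43 e, is more positive than that at the transition state of the cyclobutyl member, -0.48 e. Does the charge on C5 at the transition state go along with the barrier in this pair?

In this pair the lower barrier in electronic energy above the reactant at its lowest located minimum at ωB97M-V/def2-TZVP//B3LYP-D3(BJ)/def2-SVP in the gas phase goes with the more negative charge on C5 at the transition state.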